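`C[C@H:5]1[CH:6]=[C:2](C2CC2)[CH2:9][C:1]1=[O:3]`

The forecaster's first thought went to the carbonyl carbon C1 in the ring on our board: `C[C@H:5]1[CH:6]=[C:2](C2CC2)[CH2:9][C:1]1=[O:3]>>C/[CH:5]=[CH:6]\[C:2](C1CC1)=[CH2:9].[C-:1]#[O+:3]`. The step drawn here, read from left to right, is a cheletropic loss of carbon monoxide from a cyclic ketone to a diene.

Let us read the drawing slowly before we go on. The ring as drawn has five atoms. C1 carries O3 and is flanked by C5 and C9. C5 bears a methyl group, C9 is a plain methylene, and C2 bears the cyclopropyl group. The double bond of the ring is C6-C2. Reading across the arrow, C5-C1 and C9-C1 break, C1-O3 rises to a triple bond, C5-C6 and C2-C9 each rise to a double bond, and C6-C2 drops to a single bond.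

The forecaster reasoned that the two bonds at C1 should differ. It expected C5-C1 to be stretched further than C9-C1 because the methyl group on C5 would stabilise radical-like character in the stretching bond better than the unsubstituted C9 could. It judged that the cyclopropyl group on C2 would help both ends equally and would leave the balance alone. The forecaster argued that the ring would pay for very little of the climb. It reasoned that C1 would have to change from a trigonal centre into the carbon of a triple bond. The conjugation of the new diene was thought to arrive only as the ring opens. The forecaster pictured both bonds partly elongated and the diene partly formed, and it concluded that the transition state should be central.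

Now we turn to the calculation, and we start with the shape of the path. The path runs in one stage. The optimised structure at the top has a single imaginary frequency of 501i cm-1.

What lengths does the calculation find for C5-C1? We have C5-C1 measuring 1.54 Å at the reactant end of the path and C5-C1 measuring 2.10 Å at the transition state. The forecast of 2.30 Å for C5-C1 was 0.20 Å too long.

On the other flank of C1 we have C9-C1 measuring 1.53 Å at the reactant end of the path and C9-C1 measuring 2.17 Å at the transition state. For this bond, the forecast of 2.10 Å for C9-C1 was 0.07 Å too short, which counts as a hit.

Side by side on the board, C5-C1 at the transition state, 2.10 Å, is shorter than C9-C1, 2.17 Å. The forecaster's guess that C5-C1 would be stretched further than C9-C1 does not hold. Now the motion across the top. C5-C1 makes up 51% of the stretching of the two breaking bonds in the imaginary mode, and C9-C1 makes up 49% of the stretching of the two breaking bonds in the imaginary mode.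

Next we want a measure beyond distance. By bond order is meant the Wiberg bond order in the IAO basis, by charge the IAO charge, at B3LYP-D3(BJ)/def2-SVP. The bond order of C5-C1 at the transition state, 0.40, and that of C9-C1, 0.38, are about the same. C5-C1 stands at 58% of its change in bond order at the transition state, and C9-C1 stands at 61% of its change in bond order. On average the two breaking bonds stand at 59% of their change in bond order. The two bonds at C1 also show a synchronicity of 0.97 at the transition state.

What about the carbon chain of the diene? Here the calculation has a C5-C6 bond order of 1.39 at the transition state, a C2-C9 bond order of 1.40 and a C6-C2 bond order of 1.38. The departing unit shows a C1-O3 bond order of 2.24. As for the charge on the departing carbon, we write down a charge of 0.39 e on C1 at the reactant end of the path and a charge of 0.19 e on C1 at the transition state.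

On the look of this structure, the blind forecast that the transition state would be central holds: this is a central transition state.

That leaves the energy of the step. Unless something else is named, an energy here is an electronic energy at ωB97M-V/def2-TZVP on geometries from B3LYP-D3(BJ)/def2-SVP in the gas phase, and a barrier is counted from the reactant at its lowest located minimum. For the whole step the calculation gives a 26.9 kcal/mol reaction energy in electronic energy between the separate, relaxed molecules of the two sides at ωB97M-V/def2-TZVP//B3LYP-D3(BJ)/def2-SVP in the gas phase. The climb comes out as a barrier of 60.4 kcal/mol in electronic energy above the reactant at its lowest located minimum at ωB97M-V/def2-TZVP//B3LYP-D3(BJ)/def2-SVP in the gas phase. The blind forecast of 52.0 kcal/mol for the barrier in electronic energy above the reactant at its lowest located minimum at ωB97M-V/def2-TZVP//B3LYP-D3(BJ)/def2-SVP in the gas phase was 8.4 kcal/mol too low.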